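`C[C:8](=[CH2:6])[CH2:7][O:1][S@:9](=O)c1ccc([N+](=O)[O-])cc1`

You have to make C6-S9 and break C7-O1 in this reaction: `C[C:8](=[CH2:6])[CH2:7][O:1][S@:9](=O)c1ccc([N+](=O)[O-])cc1>>C[C:8]([CH2:6][S:9](=O)(c1ccc([N+](=O)[O-])cc1)=[O:1])=[CH2:7]`.

The step drawn here, read from left to right, is a [2,3] rearrangement of an allyl sulfinate to an allyl sulfone.

What do you have on the left? An ester of a sulfinic acid. S9 carries one doubly bonded oxygen, an aryl ring and O1, and O1 links the sulfur to the methylene carbon C7. What is the aryl ring? A benzene ring with a nitro group para to the sulfur. C7 is bonded to C8, and C8 bears a methyl group and a double bond to the methylene end C6. Look at the sulfur once more: S9 is drawn as a stereocentre on this side.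

And on the right? A sulfone. S9 carries two doubly bonded oxygens, the aryl ring and the carbon C6, and it has no stereo mark. C6 is now a methylene group between S9 and C8, and C7 is the methylene end of the alkene.

Where do the changes fall? C6-S9 forms, at the end of the allyl unit opposite to the one that held the oxygen. C7-O1 breaks: O1 leaves C7 and remains on S9, where O1-S9 rises to a double bond. C8-C7 rises to a double bond, and C6-C8 drops to a single bond. How many atoms take part? Count S9, O1, C7, C8 and C6: the reacting atoms form a ring of five.

Reaction energies are differences between the reactant and the product, each at its lowest located minimum; the two levels differ in how the energy is computed, not in the structures: the geometries are those of B3LYP-D3(BJ)/def2-SVP; the comparison is of electronic energies in the gas phase.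

This step's reaction energy reads -8.0 kcal/mol at M06-2X/def2-TZVP and -10.2 kcal/mol at ωB97M-V/def2-TZVP, a shift of -2.2 kcal/mol.

In this class, with 98 steps counted, shifts run from -2.4 kcal/mol to -1.8 kcal/mol in eight cases of ten, with a median of -2.1 kcal/mol; this step, not one of those counted, lies inside that span.

With a further step of this class in hand, its reaction energy at M06-2X/def2-TZVP less 2.1 kcal/mol stands for the one at ωB97M-V/def2-TZVP, with a margin of 0.3 kcal/mol (how far that span reaches from its median); that margin is on the change of level alone.

For this step the rule yields -8.0 kcal/mol less 2.1 kcal/mol, that is -10.1 kcal/mol; at ωB97M-V/def2-TZVP the calculation gives -10.2 kcal/mol; the two values lie 0.1 kcal/mol apart, inside the margin; taken over unchanged, the value at M06-2X/def2-TZVP would lie 2.2 kcal/mol from the one at ωB97M-V/def2-TZVP.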